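`c1ccc(O[C:9]#[C:2][CH2:7][O:4][CH:3]=[CH2:5])cc1`

A phenoxy group sits on C9, one end of the carbon-carbon triple bond in the reactant, `c1ccc(O[C:9]#[C:2][CH2:7][O:4][CH:3]=[CH2:5])cc1`. C2, the other end of that triple bond, carries the methylene carbon C7, and C7 is tied through the ether oxygen O4 to C3, a vinyl carbon with one hydrogen, whose double bond runs out to the methylene end C5. Read along the molecule, C9, C2, C7, O4, C3 and C5 make a chain of six atoms. The product is `c1ccc(O[C:9]([CH2:5][CH:3]=[O:4])=[C:2]=[CH2:7])cc1`. The step drawn here, read from left to right, is a propargyl Claisen-type [3,3]-sigmatropic rearrangement to an allene. C5-C9 forms, a new single bond between the vinyl end and the carbon with the phenoxy group. O4-C7 breaks, which leaves C7 with no oxygen on it. C3-O4 rises to a double bond, and C3 with its hydrogen is now an aldehyde carbon. C5-C3 drops to a single bond, and C5 is a methylene link between C9 and C3. C7-C2 rises to a double bond, with C7 as the methylene end of the allene and C2 as its central carbon. C2-C9 is drawn as a double bond on the product side, and C9, the other end of the allene, bears the phenoxy group and C5. The energies are electronic, in the gas phase; both levels are run on one set of geometries, from B3LYP-D3(BJ)/def2-SVP; by reaction energy is meant the difference between the reactant and the product, each at its lowest located minimum. From M06-2X/def2-TZVP to ωB97M-V/def2-TZVP this step's reaction energy goes from -21.9 kcal/mol to -26.7 kcal/mol: the reaction energy shifts by -4.8 kcal/mol. Within the class, over 197 counted steps, the same change of level shifts the reaction energy by -3.1 kcal/mol in the median, by -3.8 kcal/mol to -2.7 kcal/mol in eight of ten; this step, one of those counted, lies under that span. On a further step of the class, take 3.1 kcal/mol off its reaction energy at M06-2X/def2-TZVP to estimate the one at ωB97M-V/def2-TZVP, give or take 0.7 kcal/mol (how far the span above reaches from its median); such a margin covers the move from one level to the other and says nothing of the error left at the second. For this step the rule yields -21.9 kcal/mol less 3.1 kcal/mol, that is -25.0 kcal/mol; the value computed at ωB97M-V/def2-TZVP is -26.7 kcal/mol; 1.7 kcal/mol apart, outside the margin.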